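`C=CC[N:1]=[N+:7]=[N-:6].C[C:4](C)=[CH:2][N+](=O)[O-]`

Five reacting atoms make the ring I start from: N1, N7, N6, C4 and C2. I write the step out as drawn: `C=CC[N:1]=[N+:7]=[N-:6].C[C:4](C)=[CH:2][N+](=O)[O-]>>C=CC[N:1]1[N:7]=[N:6][C:4](C)(C)[C@@H:2]1[N+](=O)[O-]`. I read it from left to right. N1 is the azide end that carries the three-carbon chain with its terminal alkene. N6 is the other azide end. C2 bears the nitro group and one hydrogen. C4 bears two methyl groups. Two bonds form: N1-C2 and N6-C4. C2-C4 drops to a single bond. N1-N7 drops to a single bond. The terminal alkene is drawn alike on both sides, and the drawn product holds a five-membered ring.

As drawn, from left to right, this step is a 1,3-dipolar cycloaddition of an azide to an alkene.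

One saddle point lies between those two ends. How high is it? Which number do I call the barrier? What becomes of that number as I go from one kind of energy to the next? I take these in turn and commit to each kind before I touch the next.

I need a convention first: what follows is electronic energy at ωB97M-V/def2-TZVP on geometries from B3LYP-D3(BJ)/def2-SVP in the gas phase, with each barrier counted from the separated molecules, wherever nothing else is named. Bare electronic energy is my starting point, and the saddle point stands at a 21.6 kcal/mol barrier above the separated molecules, in electronic energy at ωB97M-V/def2-TZVP//B3LYP-D3(BJ)/def2-SVP in the gas phase.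

Zero-point energy is the vibrational energy that a molecule retains even in its lowest vibrational state. I bring that term in, and the same saddle point has a 22.6 kcal/mol barrier above the separated molecules, in electronic energy with zero-point energy at ωB97M-V/def2-TZVP//B3LYP-D3(BJ)/def2-SVP in the gas phase.

Enthalpy is my next stop. Here I write down a 22.0 kcal/mol barrier above the separated molecules, in enthalpy at ωB97M-V/def2-TZVP//B3LYP-D3(BJ)/def2-SVP in the gas phase. I also note the shift: at B3LYP-D3(BJ)/def2-SVP in the gas phase, enthalpy in place of electronic energy moves the barrier, counted from the separated molecules, by 0.4 kcal/mol: the two values count as about the same.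

Now I turn to free energy. The harmonic treatment comes first, and it gives a 36.6 kcal/mol barrier above the separated molecules, in free energy (harmonic, 1 atm) at ωB97M-V/def2-TZVP//B3LYP-D3(BJ)/def2-SVP in the gas phase. I note the shift again: at B3LYP-D3(BJ)/def2-SVP in the gas phase, free energy (harmonic, 1 atm) in place of electronic energy raises the barrier, counted from the separated molecules, by 15.0 kcal/mol.

The low modes are my next choice. Their treatment gives a 36.8 kcal/mol barrier above the separated molecules, in free energy (low modes after Grimme, 1 atm) at ωB97M-V/def2-TZVP//B3LYP-D3(BJ)/def2-SVP in the gas phase. Beside it I keep the matching shift: at B3LYP-D3(BJ)/def2-SVP in the gas phase, free energy (low modes after Grimme, 1 atm) in place of electronic energy raises the barrier, counted from the separated molecules, by 15.2 kcal/mol.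

The standard state is my last choice. With harmonic modes, I get a 34.7 kcal/mol barrier above the separated molecules, in free energy (harmonic, 1 M) at ωB97M-V/def2-TZVP//B3LYP-D3(BJ)/def2-SVP in the gas phase. The shift I record is this: at B3LYP-D3(BJ)/def2-SVP in the gas phase, free energy (harmonic, 1 M) in place of electronic energy raises the barrier, counted from the separated molecules, by 13.1 kcal/mol. With the low-mode treatment, I get a 34.9 kcal/mol barrier above the separated molecules, in free energy (low modes after Grimme, 1 M) at ωB97M-V/def2-TZVP//B3LYP-D3(BJ)/def2-SVP in the gas phase. Its shift goes next to it: at B3LYP-D3(BJ)/def2-SVP in the gas phase, free energy (low modes after Grimme, 1 M) in place of electronic energy raises the barrier, counted from the separated molecules, by 13.3 kcal/mol.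

That finishes the saddle point, and I look at where the step leads.

The path has a reaction energy of -20.6 kcal/mol between the minima at the two ends of the path, in electronic energy at B3LYP-D3(BJ)/def2-SVP in the gas phase.

It also has a reaction energy of -27.2 kcal/mol between the minima at the two ends of the path, in electronic energy at ωB97M-V/def2-TZVP//B3LYP-D3(BJ)/def2-SVP in the gas phase.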